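The bonds to be made and broken can be read off the drawn reaction, `c1(c(OC)cc(-c2cc([c:4]([O-:6])nn2)CCCc2ccccc2)cc1)OC.C([CH2:5][Br:8])=C>>c1c(-c2cc(c(OC)cc2)OC)nn[c:4](c1CCCc1ccccc1)[O:6][CH2:5]C=C.[Br-:8]`: O6-C5 forms and C5-Br8 breaks. As drawn, the step is a halide displacement at carbon by an aryloxide. The substrate contains a six-membered ring with two adjacent nitrogen atoms. O6 carries the formal negative charge and is bonded to C4, a carbon of that ring. C4 is joined to one of the nitrogens and to the ring carbon that bears a three-carbon chain ending in a phenyl group. A dimethoxyphenyl group stands on the ring carbon bonded to the other nitrogen. In the allyl bromide, C5 is a methylene carbon between Br8 and the vinyl group. Several questions follow from these structures. How long are O6-C5 and C5-Br8 in the transition state, and what angle do O6, C5 and Br8 make there? What are the bond orders of the two bonds, and what happens to the bond order of C4-O6? Which partner gives up charge? How high does the barrier lie?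

The allyl bromide has a C5-Br8 distance of 1.98 Å at the path's reactant end. The calculation finds lengths of 2.08 Å for O6-C5 and 2.47 Å for C5-Br8 at the transition state. The three atoms O6, C5 and Br8 make an angle O6-C5-Br8 of 166° in the transition structure. The product has O6-C5 at 1.45 Å at the product end of the path. Here GFN2-xTB yielded both the charges and the Wiberg bond orders. The two reacting bonds carry a bond order of 0.28 for O6-C5 at the saddle and a bond order of 0.47 for C5-Br8. On the ring side of O6, the computed structure has a bond order of 1.38 for C4-O6. As for the direction of electron flow, the substrate has given up charge at the saddle point, and the allyl bromide has taken up charge at the saddle point. The remaining question is the height of the barrier. Gas-phase free energy (1 atm, 298 K, low modes after Grimme) is meant, counted from the two partners' complex, unless noted. The source of both geometries and energies is OrbMol v2, a neural network potential. For this step the calculation finds a barrier that comes to 13.5 kcal/mol. The barrier belongs to a single starting conformer. The potential mimics ωB97M-V/def2-TZVPD.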